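Notes to self, starting from the drawing. On the small molecule, `Cl[C:2]#[N+:5][O-:8]`, C2 carries a chlorine and has a triple bond to N5. N5 bears the formal positive charge and O8, bonded to N5, the formal negative charge. This is a nitrile oxide with chlorine as the group on its carbon, and the atoms run chlorine, C2, N5, O8 in a chain.

The partner, `O=C1CCC=C1Br`, is a bromocyclopentenone: a ring of five carbons with one ketone and one carbon-carbon double bond. With labels it is `O=C1CC[CH:9]=[C:1]1Br`. The double bond joins C1 and C9. C1 carries the bromine and is bonded to the carbonyl carbon. C9 carries one hydrogen and is bonded to a ring methylene. The second methylene links that one to the carbonyl carbon.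

The whole reaction as drawn is `Cl[C:2]#[N+:5][O-:8].O=C1CC[CH:9]=[C:1]1Br>>O=C1CC[C@H:9]2[C:2](Cl)=[N:5][O:8][C@@:1]12Br`. C2-C9 forms as a new carbon-carbon bond, and O8-C1 forms as a new carbon-oxygen bond. In the same step C2-N5 drops to a double bond and C9-C1 drops to a single bond. The reacting atoms C2, N5, O8, C1 and C9 make up a ring of five atoms at the transition state.

The product is `O=C1CC[C@H:9]2[C:2](Cl)=[N:5][O:8][C@@:1]12Br`, a bicycle in which a new five-membered isoxazoline ring is fused to a cyclopentanone. The two rings share C9-C1. The chlorine stays on C2, which is now bonded to C9 and N5. The bromine stays on C1, whose neighbours are now bromine, O8, C9 and the carbonyl carbon. C9 keeps its hydrogen and its methylene neighbour. The ketone and both methylenes come through as they were, and the formal charges on N5 and O8 are gone. C1 and C9 are drawn as stereocentres in the product.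

For this reaction's class there is a card, counted over 34 reactions that we computed ourselves; as drawn, each is a 1,3-dipolar cycloaddition of a nitrile oxide to an alkene, and each has a path that joins its two ends; all of them pair a nitrile oxide with a cyclic enone, come from parent structures in which the group on the nitrile oxide's carbon and the group on the double-bond carbon beside the carbonyl carbon of the cyclopentenone are varied, and have 10 to 12 non-hydrogen atoms in all. Energies are electronic energies at ωB97M-V/def2-TZVP//B3LYP-D3(BJ)/def2-SVP in the gas phase; a barrier counts from the separated molecules. On the card the middle eight tenths of the barriers run from 8.8 kcal/mol to 15.0 kcal/mol, around a median of 12.2 kcal/mol. How far such an estimate carries, the members show: left out in turn and given the median of the others, they are missed by 2.3 kcal/mol on the mean; for 41% of them the estimate lies within two kcal/mol. Left out in its turn, this reaction is given 12.3 kcal/mol. Its calculated barrier is 10.4 kcal/mol. Among the card's barriers this one lies inside the span that holds eight of ten. At 1.9 kcal/mol too high, the estimate's miss is about as large as the card's mean error of 2.3 kcal/mol. At the saddle point, C2-C9: between 2.11 Å and 2.26 Å in eight of ten of the card's reactions, 2.21 Å by the card's estimate, 2.17 Å in the calculation; O8-C1: between 2.16 Å and 2.56 Å in eight of ten of the card's reactions, 2.30 Å by the card's estimate, 2.54 Å in the calculation. Judged by how far the bond changes have come, the transition state is early.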